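`c1ccc([N-:8][N+:2]#[CH:9])cc1.c1ccc([C:5]#[CH:4])nc1`

Five atoms make up the ring where the bonds change: N8, N2 and C9 from one molecule, C4 and C5 from the other, in `c1ccc([N-:8][N+:2]#[CH:9])cc1.c1ccc([C:5]#[CH:4])nc1>>c1ccc(-[n:8]2[n:2][cH:9][cH:4][c:5]2-c2ccccn2)cc1`. Notes on the pieces, for later. The molecule holding N8 is an open chain of three heavy atoms with a phenyl group at one end. N8 carries that phenyl group and the formal negative charge. N2 sits in the middle with the formal positive charge, single-bonded to N8 and triple-bonded to C9. C9 is the other end of the chain and has one hydrogen. The second molecule is a pyridine ring with a carbon-carbon triple bond on the ring carbon next to the ring nitrogen. C5 is the triple-bond carbon attached to the pyridine ring, and C4 is the terminal one, with one hydrogen. Now the reaction: the two ends of the chain attach to the two triple-bond carbons. C9-C4 forms, and N8-C5 forms. Two new bonds, and neither triple bond breaks apart: C9-N2 and C4-C5 each stay as a bond between the same two atoms. The product has a new five-membered ring with two neighbouring nitrogens. In it N8 bears the phenyl group, C5 bears the pyridine ring, and C4 and C9 bear one hydrogen each. Of this reaction's class 30 reactions are computed by us and summarised on a card (the numbers of one class's reactions, counted together); each is, as drawn, a 1,3-dipolar cycloaddition of a nitrile imine to an alkyne; they all pair a nitrile imine with a terminal alkyne; where a reaction has more than one path, the card counts the one that bonds the substituted carbon of the alkyne to the nitrogen end of the dipole. Energies are electronic energies at ωB97M-V/def2-TZVP//B3LYP-D3(BJ)/def2-SVP in the gas phase; a barrier counts from the separated molecules. 6.0 kcal/mol is the card's median barrier, and 1.4 kcal/mol to 8.8 kcal/mol holds eight of ten of its barriers. With each member left out in turn, the median of the others misses its barrier by 2.5 kcal/mol on the mean and comes within two kcal/mol for 47% of them. Made without this reaction, the estimate is 6.0 kcal/mol. This reaction's own calculation finds a barrier of 6.0 kcal/mol. Among the card's barriers this one lies inside the span that holds eight of ten. The estimate came out exactly right, to the tenth; the card's mean error is 2.5 kcal/mol. At the saddle point, for C9-C4 eight of ten of the card's reactions have 2.24 Å to 2.35 Å, the card estimates 2.30 Å, and the calculation gives 2.24 Å; for N8-C5 eight of ten of the card's reactions have 2.45 Å to 2.70 Å, the card estimates 2.61 Å, and the calculation gives 2.71 Å.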